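`C=CC[N+:1](=[CH2:8])[O-:4].CC[C:2](C)=[CH2:3]`

The reacting atoms form a ring of five: C8, N1 and O4 of the dipole `C=CC[N+:1](=[CH2:8])[O-:4]`, and C2 and C3 of the alkene `CC[C:2](C)=[CH2:3]`. In the dipole, C8 is a methylene end joined to N1 by a double bond, N1 also bears the allyl group and the formal positive charge, and O4 bears the formal negative charge. In the alkene, C2 carries the methyl and the ethyl group, and C3 is the unsubstituted methylene end.

The alkene can meet the dipole in two orientations. In one, the reaction is drawn as `C=CC[N+:1](=[CH2:8])[O-:4].CC[C:2](C)=[CH2:3]>>C=CC[N:1]1[CH2:8][C@:2](C)(CC)[CH2:3][O:4]1`: C8-C2 and O4-C3 form, and the substituted carbon ends up bonded to C8. In the other, it is drawn as `C=CC[N+:1](=[CH2:8])[O-:4].CC[C:2](C)=[CH2:3]>>C=CC[N:1]1[CH2:8][CH2:3][C@:2](C)(CC)[O:4]1`: C8-C3 and O4-C2 form, and the substituted carbon ends up bonded to O4. In either orientation, C8-N1 drops to a single bond, C2-C3 drops to a single bond, and a five-membered ring closes. Each orientation also comes in an endo and an exo form, which gives four paths: the endo substituted carbon at carbon path, the exo substituted carbon at carbon path, the endo substituted carbon at oxygen path and the exo substituted carbon at oxygen path. The two carbon paths end in `C=CCN1C[C@](C)(CC)CO1` and `C=CCN1C[C@@](C)(CC)CO1`, and the two oxygen paths both end in `C=CCN1CC[C@](C)(CC)O1`. The products drawn for the carbon paths are mirror images, but the hand is arbitrary: in either orientation, each path gives both enantiomers.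

Several things are open at this point. How far have the new bonds come at each transition state? How high is each barrier? Do the orientation and the choice between endo and exo separate the barriers by different amounts? And what goes with the barrier across the four paths?

For the state of the bonds at the saddle points, by bond order is meant the Wiberg bond order in the IAO basis, by charge the IAO charge, at B3LYP-D3(BJ)/def2-SVP. Taking the two new bonds of each path in turn, C8-C2 stands at 42% of its change in bond order at the transition state of the endo substituted carbon at carbon path, and O4-C3 stands at 38% of its change in bond order. For the exo counterpart, C8-C2 stands at 43% of its change in bond order at the transition state of the exo substituted carbon at carbon path, and O4-C3 stands at 39% of its change in bond order. Where the substituted carbon meets O4, C8-C3 stands at 41% of its change in bond order at the transition state of the endo substituted carbon at oxygen path, and O4-C2 stands at 32% of its change in bond order. In the exo form of that orientation, C8-C3 stands at 39% of its change in bond order at the transition state of the exo substituted carbon at oxygen path, and O4-C2 stands at 32% of its change in bond order.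

The energies of these four structures are the next matter. Unless something else is named, barriers are counted from the separated molecules and given in electronic energy, in the gas phase, at ωB97M-V/def2-TZVP//B3LYP-D3(BJ)/def2-SVP. For the four paths, the calculation has in rising order of the barrier in electronic energy above the separated molecules at ωB97M-V/def2-TZVP//B3LYP-D3(BJ)/def2-SVP in the gas phase: the exo substituted carbon at oxygen path, 11.9 kcal/mol; the endo substituted carbon at oxygen path, 13.9 kcal/mol; the endo substituted carbon at carbon path, 16.6 kcal/mol; the exo substituted carbon at carbon path, 18.0 kcal/mol.

The exo substituted carbon at oxygen path is favoured over the endo substituted carbon at oxygen path, of the paths computed. Within that pair, the barrier in electronic energy above the separated molecules at ωB97M-V/def2-TZVP//B3LYP-D3(BJ)/def2-SVP in the gas phase of the exo substituted carbon at oxygen path lies 2.0 kcal/mol below that of the endo substituted carbon at oxygen path. Set against the two paths that join the substituted carbon to C8, the barrier in electronic energy above the separated molecules at ωB97M-V/def2-TZVP//B3LYP-D3(BJ)/def2-SVP in the gas phase of the endo substituted carbon at carbon path lies 4.7 kcal/mol above that of the exo substituted carbon at oxygen path, and the barrier in electronic energy above the separated molecules at ωB97M-V/def2-TZVP//B3LYP-D3(BJ)/def2-SVP in the gas phase of the exo substituted carbon at carbon path lies 6.1 kcal/mol above that of the exo substituted carbon at oxygen path.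

What sets these transition states apart? A plain question comes first: where does each one stand along its path? The transition state of the endo substituted carbon at carbon path is early, and the transition state of the exo substituted carbon at carbon path is central. The transition state of the endo substituted carbon at oxygen path is early, and the transition state of the exo substituted carbon at oxygen path is early.

The charges offer a second view of the same structures. The ring carbons carry -0.19 e on C8 at the transition state of the endo substituted carbon at carbon path, -0.01 e on C2 and -0.23 e on C3. Its exo counterpart has -0.19 e on C8 at the transition state of the exo substituted carbon at carbon path, -0.01 e on C2 and -0.22 e on C3. Joined the other way round, the ring carbons carry -0.19 e on C8 at the transition state of the endo substituted carbon at oxygen path, -0.33 e on C3 and 0.09 e on C2. The exo form of that orientation has -0.18 e on C8 at the transition state of the exo substituted carbon at oxygen path, -0.33 e on C3 and 0.09 e on C2. Turning to the oxygen of the dipole, the calculation has in rising order of the charge on O4 at the transition state: the exo substituted carbon at oxygen path, -0.47 e, and the endo substituted carbon at oxygen path, -0.46 e, about the same; the endo substituted carbon at carbon path, -0.43 e, and the exo substituted carbon at carbon path, -0.43 e, about the same.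

Does the charge on O4 go along with the barrier here?

Among the four paths, in every pair that differs in both, the lower barrier in electronic energy above the separated molecules at ωB97M-V/def2-TZVP//B3LYP-D3(BJ)/def2-SVP in the gas phase goes with the more negative charge on O4 at the transition state; in two further pairs the barrier differs though that charge does not.

Next come the products.

In rising order of the reaction energy in electronic energy between the separate, relaxed molecules of the two sides at ωB97M-V/def2-TZVP//B3LYP-D3(BJ)/def2-SVP in the gas phase: the endo substituted carbon at oxygen path, -36.8 kcal/mol, and the exo substituted carbon at oxygen path, -36.8 kcal/mol, about the same; the endo substituted carbon at carbon path, -32.1 kcal/mol, and the exo substituted carbon at carbon path, -31.5 kcal/mol, about the same. The small gap between the enantiomeric products of the carbon paths can only come from the conformers computed.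

Does the reaction energy go along with the barrier here?

Among the four paths, in every pair that differs in both, the lower barrier in electronic energy above the separated molecules at ωB97M-V/def2-TZVP//B3LYP-D3(BJ)/def2-SVP in the gas phase goes with the lower reaction energy between the separate, relaxed molecules of the two sides; in two further pairs the barrier differs though the reaction energy does not.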